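Student: Given only the drawn structures of this step, how high would you put the barrier, and what does the transition state look like?

Let me start with what a forecaster thought who saw nothing but the structures. The forecaster pictured a single cyclic rearrangement of an allyl vinyl ether. It reasoned that the six labelled atoms would pass through one ring-shaped transition state in a chair arrangement.

Here is the step itself, so that you can follow the labels: `C[Si](C)(C)O[C:4]([CH2:1][O:3][CH:9]=[CH2:8])=[CH2:5]>>C[Si](C)(C)O[C:4](=[CH2:1])[CH2:5][CH2:8][CH:9]=[O:3]`. O3 links the vinyl carbons C9 and C8 to the allyl unit C1, C4, C5. The trimethylsilyloxy group stands on C4, the middle carbon of that allyl unit. Reading reactant against product, C8-C5 forms and O3-C1 breaks. C9-O3 rises to a double bond, and C1-C4 rises to a double bond as well. C8-C9 drops to a single bond, and C4-C5 drops to a single bond. The product `C=C(CCC=O)O[Si](C)(C)C` carries an aldehyde at one end and still has a silyl enol ether at the other.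

Now the reasoning toward the barrier. The forecaster argued that C4 would take on partial positive or radical-like character in the transition state. It reasoned that an oxygen substituent at that position should stabilise the cyclic array of six electrons, so that the barrier should lie below that of the unsubstituted parent.

On the position of the transition state, the forecaster expected a strongly downhill step. It thought that this would pull the transition state toward the reactant side, but that the single cyclic passage would keep it near the middle, and central was its guess.

On the geometry, the forecaster assumed that the forming carbon-carbon contact would be the longer of the two distances and that the breaking carbon-oxygen bond would be the tighter one. It reasoned that the substituent on C4 should encourage some extra bond making, so that the forming bond should not be unusually long.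

That is all one can say from the drawing, so let us turn to the calculation and begin with the geometry. The reacting atoms form a ring of six atoms in a chair shape. For the new carbon-carbon bond, the optimised saddle point has C8-C5 at 2.38 Å at the transition state, set against C8-C5 at 1.54 Å at the product end of the path. The blind forecast of 2.25 Å for C8-C5 at the transition state came out 0.13 Å too short, which counts as a hit. The ether bond starts with O3-C1 at 1.43 Å at the reactant end of the path, and the saddle point shows O3-C1 at 1.94 Å at the transition state. On this second distance, the forecast of 1.95 Å for O3-C1 came out 0.01 Å too long, which counts as a hit.

Lengths tell only part of how far each bond has come, and bond orders tell the rest. A word on definitions: charges are IAO charges and bond orders are Wiberg bond orders in the IAO basis, at B3LYP-D3(BJ)/def2-SVP. In these terms, C8-C5 has covered 30% of the way to its product bond order at the transition state, while O3-C1 has covered 53% of the way to its product bond order. For the pair, the two forming and breaking bonds have made 42% of their change in bond order on average. As for where that places the saddle point along the path, the blind forecast that the transition state would be central holds: this is a central transition state.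

The energy comes last, and it needs its convention: energies are given in electronic energy at B3LYP-D3(BJ)/def2-TZVP//B3LYP-D3(BJ)/def2-SVP in the gas phase, unless something else is named, and a barrier is counted from the minimum at the reactant end of the path. The step as a whole has a reaction energy of -18.6 kcal/mol in electronic energy between the minima at the two ends of the path at B3LYP-D3(BJ)/def2-TZVP//B3LYP-D3(BJ)/def2-SVP in the gas phase. The climb to the saddle point comes out as a 27.2 kcal/mol barrier in electronic energy above the minimum at the reactant end of the path at B3LYP-D3(BJ)/def2-TZVP//B3LYP-D3(BJ)/def2-SVP in the gas phase. Set beside that number, the blind forecast of 25.0 kcal/mol for the barrier in electronic energy above the minimum at the reactant end of the path at B3LYP-D3(BJ)/def2-TZVP//B3LYP-D3(BJ)/def2-SVP in the gas phase came out 2.2 kcal/mol too low.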